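Two bonds have to be made in `CC(C)C/[C:5](C)=[S+:3]/[O-:2].FC(F)(F)[C:1]#[CH:7]>>CC(C)C[C@:5]1(C)[S:3][O:2][C:1](C(F)(F)F)=[CH:7]1`: C5-C7 and O2-C1. None has to be broken outright. C5-S3 drops to a single bond, and C7-C1, drawn as a triple bond on the left, is drawn as a double bond on the right. S3-O2 is drawn as a single bond on both sides.

As drawn, from left to right, this step is a 1,3-dipolar cycloaddition of a sulfine (a thiocarbonyl oxide) to an alkyne.

Which atoms meet which? In the sulfine, C5 carries a methyl group and an isobutyl group and is doubly bonded to S3, which bears a formal positive charge. O2, attached to S3, bears a formal negative charge. The three atoms C5, S3 and O2 thus form a chain with C5 and O2 as its ends. In the alkyne, C1 carries the trifluoromethyl group and C7 carries a hydrogen. On the right, C5 is bonded to C7 and O2 is bonded to C1, so a ring of five atoms closes, running C5, S3, O2, C1, C7. The formal charges are gone from the drawing on the right, and C5 is now a stereocentre, with the methyl group, the isobutyl group, S3 and C7 around it.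

What do the two new contacts look like part of the way along the path? Throughout, energies are given in electronic energy at B3LYP-D3(BJ)/def2-SVP in the gas phase, unless something else is named, and a barrier is counted from the complex of the two partners. Bond orders are Wiberg bond orders in the IAO basis. The things to look at are the distance from C5 to C7, the distance from O2 to C1, the bond order of each, and the energy. 26% into the stretch of the path in which the bonds change, the electronic energy at B3LYP-D3(BJ)/def2-SVP in the gas phase stands at 15.8 kcal/mol above the complex of the two partners; C5-C7 is 2.41 Å long (bond order 0.17), O2-C1 is 2.24 Å long (0.17).

Where does the transition state lie, and how high is it? The transition state comes at 40% of the stretch of the path in which the bonds change, and judged by how far the bond changes have come, the transition state is early. The climb to it comes out as a barrier in electronic energy above the complex of the two partners at B3LYP-D3(BJ)/def2-SVP in the gas phase that comes to 17.9 kcal/mol. Beside it stands a barrier in electronic energy above the complex of the two partners at ωB97M-V/def2-TZVP//B3LYP-D3(BJ)/def2-SVP in the gas phase that comes to 24.9 kcal/mol.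

What do the same two distances and bond orders look like beyond the transition state? 49% into the stretch of the path in which the bonds change, the electronic energy at B3LYP-D3(BJ)/def2-SVP in the gas phase stands at 16.4 kcal/mol above the complex of the two partners; C5-C7 is 2.15 Å long (bond order 0.47), O2-C1 is 1.99 Å long (0.44). At 49% of that stretch the path is not yet at its end: the energy there lies 73.5 kcal/mol above the minimum at the product end of the path. The calculation gives the step a -57.1 kcal/mol reaction energy in electronic energy between the minima at the two ends of the path at B3LYP-D3(BJ)/def2-SVP in the gas phase.

Do C5-C7 and O2-C1 change together or one after the other? Along the path the bonds change in one stage. C5-C7 is half changed at 51% of the stretch of the path in which the bonds change, and O2-C1 is half changed at 56% of that stretch. Oxidised sulfur needs a larger basis than def2-SVP. This step's reaction energy is better taken from ωB97M-V/def2-TZVP, which on the same geometries gives -48.4 kcal/mol.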